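The forecaster saw the structures, the bonds that change, the level and the medium, and it saw no number of the calculation. So start where it started, with the drawn step: `CS[C:6]([O:2][CH2:5][CH:7]=[CH2:1])=[S:8]>>CS[C:6](=[O:2])[S:8][CH2:1][CH:7]=[CH2:5]`. On the left, O2 links C6 to the allyl chain of C5, C7 and C1, and C7-C1 is drawn double. C6 also carries a methylthio group and a double bond to S8. On the right, S8 is bonded to C1, and O2 has lost its bond to C5. So S8-C1 forms and O2-C5 breaks. Meanwhile C6-O2 and C5-C7 each rise to a double bond, and S8-C6 and C7-C1 each drop to a single bond. Going round the atoms S8, C6, O2, C5, C7 and C1 gives the ring of six reacting atoms at the transition state, and its shape is a boat. The step drawn here, read from left to right, is a concerted [3,3] rearrangement of an O-allylic thiono compound to the S-allylic thiolo compound.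

The forecaster reasoned that swapping the carbon-sulfur double bond for a stronger carbon-oxygen double bond would release energy, and it concluded that the transition state would be early. At such a saddle point one would expect O2-C5 to be stretched and S8-C1 to be still long. The forecaster pictured S8 as a soft atom with a large radius, and it expected S8-C1 to stay beyond a normal single bond. The forecaster argued that a boat would suffer eclipsing along the forming and breaking bonds. It concluded that the boat barrier should lie above that of a chair, and it guessed a single figure for that barrier in free energy.

Now the energies. What follows is free energy (low modes after Grimme, 1 M) at ωB97M-V/def2-TZVP on geometries from B3LYP-D3(BJ)/def2-SVP in the gas phase wherever nothing else is named, with each barrier counted from the reactant at its lowest located minimum. For the whole step the calculation has a -15.9 kcal/mol reaction energy in free energy (low modes after Grimme, 1 M) between the separate, relaxed molecules of the two sides at ωB97M-V/def2-TZVP//B3LYP-D3(BJ)/def2-SVP in the gas phase. How high is the climb to the saddle point? With the saddle point and the minima on both sides kept as optimised at B3LYP-D3(BJ)/def2-SVP, the barrier in free energy (low modes after Grimme, 1 M) above the reactant at its lowest located minimum in the gas phase comes to 25.0 kcal/mol at B3LYP-D3(BJ)/def2-SVP, 25.3 kcal/mol at B3LYP/6-31G(d), 30.2 kcal/mol at M06-2X/6-311+G(d,p), 31.5 kcal/mol at M06-2X/def2-TZVP and 30.2 kcal/mol at ωB97M-V/def2-TZVP. The blind forecast of 30.0 kcal/mol for the barrier in free energy (low modes after Grimme, 1 M) above the reactant at its lowest located minimum at ωB97M-V/def2-TZVP//B3LYP-D3(BJ)/def2-SVP in the gas phase lies 0.2 kcal/mol under the calculated value and counts as a hit. Two media get a look next. Going from the gas phase to the SMD (solvation model based on density) continuum model of acetonitrile at B3LYP-D3(BJ)/def2-SVP, in electronic energy, lowers the barrier, counted from the reactant at its lowest located minimum, by 1.9 kcal/mol. Going from the gas phase to the SMD (solvation model based on density) continuum model of toluene at B3LYP-D3(BJ)/def2-SVP, in electronic energy, lowers the barrier, counted from the reactant at its lowest located minimum, by 1.1 kcal/mol.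

On to the geometry, beginning with the bond that breaks. The optimised structures have an O2-C5 distance of 1.44 Å at the reactant end of the path and an O2-C5 distance of 1.91 Å at the transition state. The forecast of 1.98 Å for O2-C5 is 0.07 Å longer than the calculated value and counts as a hit. Across the ring is the bond that forms. The path ends with an S8-C1 distance of 1.84 Å at the product end of the path, and the saddle point has an S8-C1 distance of 2.58 Å at the transition state. The forecast of 2.52 Å for S8-C1 is 0.06 Å shorter than the calculated value and counts as a hit.

Lengths of different atom pairs are hard to compare by eye, so bond orders come next. The charges are IAO charges and the bond orders are of Wiberg's kind, in the IAO basis, at B3LYP-D3(BJ)/def2-SVP. The saddle point has S8-C1 with a bond order of 0.31 at the transition state and O2-C5 with a bond order of 0.41. Among the bonds drawn double on the right stand C6-O2 with a bond order of 1.44 and C5-C7 with a bond order of 1.36. Among those drawn double on the left stand S8-C6 with a bond order of 1.36 and C7-C1 with a bond order of 1.55.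

What about the atoms that trade partners? O2 carries -0.30 e on O2 at the reactant end of the path, then -0.38 e on O2 at the transition state. C1 carries -0.26 e on C1 at the reactant end of the path, then -0.18 e on C1 at the transition state.

Last question: where on the path does the saddle point stand? The path has a single stage. S8-C1 has covered 32% of the way to its product bond order at the transition state, and O2-C5 has covered 54% of the way to its product bond order. On average the two forming and breaking bonds stand at 43% of their change in bond order. The calculation also has a synchronicity of 0.74 at the transition state. The blind forecast that the transition state would be early does not hold: the saddle point is central.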